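The hydrogen member: `[CH2:3]=[N+:8]=[N-:5].CCOC(=O)C[C:2]#[CH:9]>>CCOC(=O)C[C:2]1=[CH:9][N:5]=[N:8][CH2:3]1`. The methyl member: `C[CH:3]=[N+:8]=[N-:5].CCOC(=O)C[C:2]#[CH:9]>>CCOC(=O)C[C:2]1=[CH:9][N:5]=[N:8][C@@H:3]1C`.

One class holds both reactions shown: taken from left to right as drawn, either one is a 1,3-dipolar cycloaddition of a diazo compound to an alkyne.

Both members share one left-hand partner, the terminal alkyne whose C2 carries a methylene linked to the ethyl ester group and whose C9 carries a hydrogen. The other partner on the left-hand side is a diazo compound, a chain of C3, N8 and N5 with a positive formal charge on N8 and a negative one on N5. The right-hand side of each reaction is a single molecule with a ring of five atoms: C2, C9, N5, N8 and C3. Two new bonds stand there in both members: C3-C2 forms, and N5-C9 forms. No pair of atoms loses its bond outright. C3-N8, double on the left-hand side, is single on the right-hand side, and C2-C9, triple on the left-hand side, is double on the right-hand side. Both formal charges are gone from the ring. The one changed group stands on C3, an atom whose bonds change: where the hydrogen member has a hydrogen, the methyl member has a methyl group, on each side of the reaction. In the methyl member's ring, C3 is drawn with a defined configuration.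

The reaction energies compared are electronic ones, for the gas phase; which member has the lower, that is the more negative, reaction energy is said only for differences above 1.0 kcal/mol; the same structures, those optimised at B3LYP-D3(BJ)/def2-SVP, are used at both levels; either member's reaction energy is a difference between the separate, relaxed molecules of the two sides: right-hand side less left-hand side. The hydrogen member's reaction energy at M06-2X/def2-TZVP amounts to -53.9 kcal/mol, the methyl member's to -56.1 kcal/mol; the difference comes to 2.2 kcal/mol, and the lower value belongs to the methyl member. For the reaction energy at ωB97M-V/def2-TZVP the calculation returns -58.4 kcal/mol for the hydrogen member and -61.0 kcal/mol for the methyl member: the methyl member is lower in reaction energy by 2.6 kcal/mol. Subtracting the hydrogen member's reaction energy from the methyl member's gives the energy of a formal exchange: the methyl member's reaction forwards, the hydrogen member's backwards. As the level changes, the hydrogen member's reaction energy shifts by -4.5 kcal/mol, the methyl member's by -4.9 kcal/mol; the difference was -2.2 kcal/mol and becomes -2.6 kcal/mol: a change of 0.4 kcal/mol. For 329 pairs from 315 reactions of the class, by size, reaction energies shift by 5.1 kcal/mol in the median and differences change by 0.4 kcal/mol; eight in ten differences change by no more than 0.7 kcal/mol; 261 pairs can be ranked at M06-2X/def2-TZVP, and at ωB97M-V/def2-TZVP the ranking is unchanged in 254, reversed in none and lost, as too close, in 7; that count includes this pair. For one more pair from the class, carry the difference at M06-2X/def2-TZVP over unchanged; eight times out of ten the difference at ωB97M-V/def2-TZVP lies within 0.7 kcal/mol of that; the ranking is kept in 254 of 261 ranked pairs; one reaction energy alone shifts by 5.1 kcal/mol in the median, at least double the 0.4 kcal/mol of a difference; what is measured is the change of level, not the error of either level. The rule, applied to this pair, misses by 0.4 kcal/mol, within the 0.7 kcal/mol allowed; at M06-2X/def2-TZVP as at ωB97M-V/def2-TZVP, the lower reaction energy belongs to the methyl member.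

How often such an estimate holds was counted on some computed cases of the class; for further cases it may hold less often.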